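`CC[S@@:4](=O)[O:1][CH2:8][C:3]#[C:7]c1ccccc1F`

Sulfur S4 carries an ethyl group and a doubly bonded oxygen, and alkyne carbon C7 carries a fluorophenyl ring with the fluorine right next to the point of attachment, in the reaction as drawn: `CC[S@@:4](=O)[O:1][CH2:8][C:3]#[C:7]c1ccccc1F>>CC[S:4](=O)(=[O:1])[C:7](c1ccccc1F)=[C:3]=[CH2:8]`. The step drawn here, read from left to right, is a [2,3] rearrangement of a propargyl sulfinate to an allenyl sulfone.

On the left stands the sulfinate `CC[S@@:4](=O)[O:1][CH2:8][C:3]#[C:7]c1ccccc1F`. Its sulfur S4 has three partners: the ethyl group, the doubly bonded oxygen and O1, held by a single bond, and the drawing fixes the configuration at S4. O1 is bonded to C8, a methylene carbon. C8 is bonded to C3, and C3 is tied to C7 by a triple bond. Read along the chain, S4, O1, C8, C3 and C7 make five atoms in a row, with S4 and C7 as its two ends. On the right stands the allenyl sulfone `[CH2:8]=[C:3]=[C:7](c1ccccc1F)[S:4](=O)(=[O:1])CC`. Its sulfur S4 carries the ethyl group, two doubly bonded oxygens and C7. C7 holds the fluorophenyl ring, and C3 is the middle carbon of the allene, double-bonded to C7 on one side and to the methylene end C8 on the other. The new bond is C7-S4, joining the two ends of the chain. C8-O1 is gone. O1-S4 rises to a double bond, and C3-C8 rises to a double bond as well. C7-C3 is a triple bond on the left and a double bond on the right. With two doubly bonded oxygens on S4, the drawing of the product gives that sulfur no configuration.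

A reaction energy is the difference between the reactant and the product, each at its lowest located minimum; the energies are electronic, in the gas phase; the two levels differ in how the energy is computed, not in the structures: the geometries are those of B3LYP-D3(BJ)/def2-SVP. This step's reaction energy reads -8.1 kcal/mol at M06-2X/def2-TZVP and -12.1 kcal/mol at ωB97M-V/def2-TZVP; that is a shift of -4.0 kcal/mol. For this class (85 counted steps), the same change of level shifts the reaction energy by -3.1 kcal/mol in the median, by -3.6 kcal/mol to -2.5 kcal/mol in eight of ten; this step is not among those counted; it lies under that span. On a further step of the class, the reaction energy at ωB97M-V/def2-TZVP is estimated as the one at M06-2X/def2-TZVP less 3.1 kcal/mol; 0.6 kcal/mol is the margin (how far that span reaches from its median); that margin is on the change of level alone. On this step: -8.1 kcal/mol less 3.1 kcal/mol gives -11.2 kcal/mol, against -12.1 kcal/mol at ωB97M-V/def2-TZVP; the difference, 0.9 kcal/mol, is outside the margin; without the median shift the two values lie 4.0 kcal/mol apart.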